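`C[C:8](=[O:2])[N-:7][N+:3]#[C:1]C(F)(F)F`

Reading the drawn reaction from the left, a methyl group stands on the carbonyl carbon C8, and a trifluoromethyl group stands on C1, the carbon at the other end of the chain: `C[C:8](=[O:2])[N-:7][N+:3]#[C:1]C(F)(F)F>>C[c:8]1[o:2][c:1](C(F)(F)F)[n:3][n:7]1`. As drawn, from left to right, this step is a ring closure of an N-acyl nitrile imine to a 1,3,4-oxadiazole. The reacting atoms of `C[C:8](=[O:2])[N-:7][N+:3]#[C:1]C(F)(F)F` make up an open chain of five: O2, C8, N7, N3, C1. O2 is the carbonyl oxygen, doubly bonded to C8 and bonded to nothing else. C8 has three neighbours: O2, N7 and the methyl carbon. N7 carries the formal negative charge and has two neighbours, C8 and N3, each joined by a single bond as drawn. N3 carries the formal positive charge and is joined to C1 by a triple bond. C1 has two neighbours, N3 and the carbon of the trifluoromethyl group. The two formal charges stand on adjacent nitrogen atoms, and the molecule as a whole is neutral. The only hydrogens are the three on the methyl group. The two ends of the chain meet: O2 reaches C1, and the new C1-O2 bond closes a five-membered ring of C1, O2, C8, N7 and N3. That is the one bond that forms, and no bond breaks. The other changes lie in bonds already there. C1-N3 drops from a triple to a double bond. C8-O2 drops to a single bond. N7-C8 rises to a double bond. The product `C[c:8]1[n:7][n:3][c:1](C(F)(F)F)[o:2]1` carries no formal charges. Its methyl and trifluoromethyl groups stay on C8 and C1, now ring carbons on either side of O2. Gas phase, electronic energies, barriers from the reactant at its lowest located minimum; the geometries come from B3LYP-D3(BJ)/def2-SVP. At B3LYP/def2-SVP this step's barrier is 9.2 kcal/mol, at B3LYP-D3(BJ)/def2-SVP 8.5 kcal/mol: a move by -0.7 kcal/mol. For that change the class's median is -1.2 kcal/mol over 49 steps computed alike; eight of ten lie between -1.3 kcal/mol and -0.9 kcal/mol; this step lies over the upper end of that span. What to allow for on a next step of this class computed alike: 0.3 kcal/mol around the barrier at B3LYP/def2-SVP with the class's median added, as in eight of ten or more of these steps. For this step the sum is 8.0 kcal/mol and the barrier at B3LYP-D3(BJ)/def2-SVP 8.5 kcal/mol: 0.5 kcal/mol apart, outside the allowance; with nothing added the two barriers lie 0.7 kcal/mol apart; this step is itself among the 49 steps counted.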